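`O=C(N)[O:11][C@@H:3]1[C@H:8]([OH:5])[CH2:6][C@H:4]([CH2:2][C@H:9]1[O:7]CCCCc1c(O)cccc1)[OH:1]`

On both sides of this step the same atoms stay joined: the carbamate on O11, the hydroxyl groups on O5 and O1, and the chain on O7 that ends in a phenol ring. The molecule is `O=C(N)[O:11][C@@H:3]1[C@H:8]([OH:5])[CH2:6][C@H:4]([CH2:2][C@H:9]1[O:7]CCCCc1c(O)cccc1)[OH:1]`. The moving part is the ring C3-C8-C6-C4-C2-C9. The step is a cyclohexane ring leaving its chair. Each of the four oxygens named sits directly on a ring carbon, while C6 and C2 carry only hydrogen. The origin of coordinates and energies is a neural network potential, OrbMol v2. In the chair, O11 on C3 is axial, O5 on C8 is equatorial, O1 on C4 is axial and O7 on C9 is axial. The path starts from this chair, which need not be the lower one.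

The forecaster began from the bare cyclohexane ring, with its familiar cost of reaching the saddle and its twist-boat lying above the chair, and then adjusted for the substituents. The chair looked strained, for it carried several axial groups, and O1 and O7 lay on the same face across C2, a contact that was repulsive in itself. In the gas phase, the forecaster reasoned, the hydroxyl on O1 donated a hydrogen bond to ether oxygen O7 and turned that contact into an attraction, while the hydroxyl on O5 reached toward the carbamate on O11, probably its carbonyl. Leaving the chair promised relief of the axial crowding, in which the forecaster mistakenly included the pairing of O11 and O7 on the adjacent carbons C3 and C9 (these oxygens lie anti and do not crowd each other), and that relief pulled both energies down. Against it, the hydrogen bond between the hydroxyl on O1 and O7 had to stretch or bend on the way, at a cost at the saddle. A suitable twist-boat could restore that contact or form a new one from O5, and the flexible phenol-bearing chain could adapt. The forecaster therefore placed the barrier a little under the parent value and the twist-boat somewhat nearer the start than in the parent, judging that strain relief outweighed partial loss of hydrogen bonding.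

The calculation then traced the ring across a single saddle point. A chair stands at the start and a twist-boat at the end. The potential approximates ωB97M-V/def2-TZVPD. The ring's puckering amplitude goes from 0.55 Å in the chair to 0.59 Å in the transition structure and to 0.76 Å in the twist-boat. C8-O5 turns as well on the way. The zero is the starting form, in gas-phase electronic energy. The path crosses a saddle point 12.2 kcal/mol above the start. The path was followed from one initial conformer. The guess of 9.5 kcal/mol for the barrier proved 2.7 kcal/mol too low. Counted from the start, the final form is 4.3 kcal/mol higher. The guess for the end minus the start, 4.0 kcal/mol, lay 0.3 kcal/mol too low. The twist-boat faces a barrier of 7.9 kcal/mol for the way back. This is the first leg of a ring inversion; the way on to the other chair was not computed.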